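Here is my step, as drawn: `C[C:3]([CH:9]=O)=[CH2:6]>>C[C:3]#[CH:6].O=[CH2:9]`. At first sight the forecaster thought of a fragmentation. It pictured C9 leaving the skeleton with its oxygen and taking H6 along. I check that against the drawing. C6-H6 breaks. C3-C9 breaks. C9-H6 forms. C3 and C6 are joined by a double bond on the left and a triple bond on the right. The reacting atoms H6, C6, C3 and C9 make a ring of four atoms at the transition state. I have my atoms.

Now the forecaster's reasoning on the cost. It judged a four-centre hydrogen transfer across this tight arrangement to be electronically unfavourable. It reasoned that two strong bonds would go while only one new carbon-hydrogen bond and some extra pi bonding would come back. It concluded that the barrier should lie above ordinary pericyclic ranges. The forecaster thought the step would cost energy overall. It argued that a strong carbon-carbon bond and a strong vinylic carbon-hydrogen bond would be traded for a weaker aldehydic one. That cost and the long hydrogen move should give a transition state resembling the products. The forecaster concluded that the position would be late. It expected C3-C9 to be stretched considerably at that point. It expected C6-H6 to be well elongated too.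

I leave the forecast there and go to the calculation, one item at a time. Energies need a convention. Barriers are counted from the minimum at the reactant end of the path; unless something else is named they are given in electronic energy, in the gas phase, at ωB97M-V/def2-TZVP//B3LYP-D3(BJ)/def2-SVP. Does the step run through one saddle point? The path has a single stage. The saddle point carries a single imaginary frequency of 1249i cm-1. I look at what moves in that mode. Of the stretching of the three forming and breaking bonds in the imaginary mode, C6-H6 makes up 67%.

How high is the climb? The barrier in electronic energy above the minimum at the reactant end of the path in the gas phase, always with the saddle point and the minima on both sides as optimised at B3LYP-D3(BJ)/def2-SVP, comes to 98.0 kcal/mol at B3LYP-D3(BJ)/def2-SVP, 96.6 kcal/mol at M06-2X/def2-TZVP and 97.3 kcal/mol at ωB97M-V/def2-TZVP. The blind forecast of 86.0 kcal/mol for the barrier in electronic energy above the minimum at the reactant end of the path at ωB97M-V/def2-TZVP//B3LYP-D3(BJ)/def2-SVP in the gas phase was 11.3 kcal/mol too low. Next I note a reaction energy in electronic energy between the minima at the two ends of the path at ωB97M-V/def2-TZVP//B3LYP-D3(BJ)/def2-SVP in the gas phase that comes to 44.9 kcal/mol. I commit to those energies and move to the geometry.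

I start with C6-H6. The path takes me from C6-H6 at 1.09 Å at the reactant end of the path to C6-H6 at 1.65 Å at the transition state. The forecast of 1.45 Å for C6-H6 was 0.20 Å too short. Now the carbon-carbon bond that breaks. Here the path takes me from C3-C9 at 1.49 Å at the reactant end of the path to C3-C9 at 1.73 Å at the transition state. The forecast of 2.05 Å for C3-C9 was 0.32 Å too long. The new bond remains. I have C9-H6 at 1.26 Å, then C9-H6 at 1.12 Å at the product end of the path.

How far has each bond come? Bond orders are Wiberg bond orders in the IAO basis and charges are IAO charges, at B3LYP-D3(BJ)/def2-SVP. I read C9-H6 with a bond order of 0.61 at the transition state, C6-H6 with a bond order of 0.22 and C3-C9 with a bond order of 0.61. Between C3 and C6 I read C3-C6 with a bond order of 2.13. The charges are worth one look. On C6 I read -0.26 e on C6 at the reactant end of the path, and then -0.13 e on C6 at the transition state. On C9 I read 0.25 e on C9 at the reactant end of the path, and then 0.15 e on C9 at the transition state. Now the progress of each bond. C9-H6 stands at 67% of its change in bond order. C6-H6 stands at 77% of its change in bond order. C3-C9 stands at 42% of its change in bond order. On average the three forming and breaking bonds stand at 62% of their change in bond order. The blind forecast that the transition state would be late holds: the saddle point is late.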